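I start with the drawing: `CC(=O)/[CH:5]=[S+:6]/[O-:9].CC(C)(C)[C:8]#[CH:4]>>CC(=O)[C@@H:5]1[S:6][O:9][CH:4]=[C:8]1C(C)(C)C`. On the left, C5 carries a hydrogen and an acetyl group, and it is double-bonded to S6. S6 bears the positive formal charge, and O9, attached to S6, bears the negative one. In the alkyne, C8 carries a tert-butyl group and C4 carries a hydrogen.

Now the product. C5 is joined to C8 and O9 is joined to C4, so a ring of five atoms closes: C5, S6, O9, C4, C8. Two bonds form, C5-C8 and O9-C4. C5-S6 drops to a single bond. C8-C4 is a triple bond on the left and a double bond on the right. The acetyl group stays on C5 and the tert-butyl group stays on C8.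

The step drawn here, read from left to right, is a 1,3-dipolar cycloaddition of a sulfine (a thiocarbonyl oxide) to an alkyne. This sulfine has two forms, and this step starts from the one with the larger group on carbon across from the oxygen; its barrier and reaction energy count from that form alone.

I fix the structures next. The saddle point and the minima on both sides were optimised at B3LYP-D3(BJ)/def2-SVP, and every other level is a single point on those geometries. At the saddle point the reacting atoms form a ring of five atoms, and the acetyl carbonyl is s-trans to the reacting C5-S6 double bond.

Two questions are open. How high is the barrier at each level? How far does each single-point level stand from the level of the geometry?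

I settle the convention now: the setting, unless another is named: electronic energy, B3LYP-D3(BJ)/def2-SVP, the gas phase, with a barrier measured from the separated molecules. The geometry's own level gives a barrier of 12.4 kcal/mol above the separated molecules, in electronic energy at B3LYP-D3(BJ)/def2-SVP in the gas phase. For the step as a whole I note a -63.1 kcal/mol reaction energy between the separate, relaxed molecules of the two sides, in electronic energy at B3LYP-D3(BJ)/def2-SVP in the gas phase.

I take B3LYP/6-31G(d) as the first single point. Here I get a barrier of 22.3 kcal/mol above the separated molecules, in electronic energy at B3LYP/6-31G(d)//B3LYP-D3(BJ)/def2-SVP in the gas phase. The two sides of the step stand at a -50.5 kcal/mol reaction energy between the separate, relaxed molecules of the two sides, in electronic energy at B3LYP/6-31G(d)//B3LYP-D3(BJ)/def2-SVP in the gas phase. I write down the shift: set against B3LYP-D3(BJ)/def2-SVP, B3LYP/6-31G(d)//B3LYP-D3(BJ)/def2-SVP raises the barrier, counted from the separated molecules, by 9.9 kcal/mol; both barriers are in electronic energy in the gas phase.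

I move on to M06-2X/6-311+G(d,p). The calculation now has a barrier of 18.3 kcal/mol above the separated molecules, in electronic energy at M06-2X/6-311+G(d,p)//B3LYP-D3(BJ)/def2-SVP in the gas phase. For the two sides I note a -62.2 kcal/mol reaction energy between the separate, relaxed molecules of the two sides, in electronic energy at M06-2X/6-311+G(d,p)//B3LYP-D3(BJ)/def2-SVP in the gas phase. Again the shift: set against B3LYP-D3(BJ)/def2-SVP, M06-2X/6-311+G(d,p)//B3LYP-D3(BJ)/def2-SVP raises the barrier, counted from the separated molecules, by 5.9 kcal/mol; both barriers are in electronic energy in the gas phase.

I end with ωB97M-V/def2-TZVP. This single point yields a barrier of 23.8 kcal/mol above the separated molecules, in electronic energy at ωB97M-V/def2-TZVP//B3LYP-D3(BJ)/def2-SVP in the gas phase. The step comes out with a -51.7 kcal/mol reaction energy between the separate, relaxed molecules of the two sides, in electronic energy at ωB97M-V/def2-TZVP//B3LYP-D3(BJ)/def2-SVP in the gas phase. One shift remains: set against B3LYP-D3(BJ)/def2-SVP, ωB97M-V/def2-TZVP//B3LYP-D3(BJ)/def2-SVP raises the barrier, counted from the separated molecules, by 11.4 kcal/mol; both barriers are in electronic energy in the gas phase.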